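Two cycloadditions share one azide and differ in a single group on the alkyne. The trifluoromethoxy member is drawn as `CC[N:7]=[N+:2]=[N-:5].FC(F)(F)OC[C:9]#[CH:8]>>CC[n:7]1[n:2][n:5][c:9](COC(F)(F)F)[cH:8]1`, and the 2-pyridyl member as `CC[N:7]=[N+:2]=[N-:5].c1ccc(C[C:9]#[CH:8])nc1>>CC[n:7]1[n:2][n:5][c:9](Cc2ccccn2)[cH:8]1`. In each drawing, N7 carries the ethyl group, N2 is the central nitrogen of the azide with a formal positive charge, and N5 is its terminal nitrogen with a formal negative charge. On the alkyne, C8 is the terminal carbon and bears a hydrogen, while C9 bears a methylene group. Two bonds form, N7-C8 and N5-C9, and the product holds N7, N2, N5, C9 and C8 in a ring of five atoms. The ethyl azide is identical in the two reactions. The exchanged group stands on the methylene carbon: in one member an oxygen links the trifluoromethyl group to that carbon, and in the other a carbon of the pyridine ring is bonded to it directly. The methylene carbon is a neighbour of C9, and the varied group lies one bond beyond that neighbour. No bond of either group forms or breaks in the step.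

What does this one exchange, set apart from the reacting atoms, do to the barrier? Does it touch the bond closing at C9, or the bond closing at C8? Does it alter where the step ends? Unless the sentence names something else, read every energy as electronic energy at ωB97M-V/def2-TZVP on geometries from B3LYP-D3(BJ)/def2-SVP in the gas phase and every barrier as measured from the separated molecules. Taking the members in the order drawn, going from the trifluoromethoxy member to the 2-pyridyl member raises the barrier in electronic energy above the separated molecules at ωB97M-V/def2-TZVP//B3LYP-D3(BJ)/def2-SVP in the gas phase by 3.5 kcal/mol, from 16.6 kcal/mol to 20.1 kcal/mol.

The next place to look is the transition state of each member, where the reacting atoms form a ring of five atoms. By bond order is meant the Wiberg bond order in the IAO basis, at B3LYP-D3(BJ)/def2-SVP. C9 is the neighbour of the carbon that bears the exchanged group, and N5-C9 is the bond to ask about at the outset; N7-C8 closes at the other end of the alkyne. Has N5-C9 come further than N7-C8 in either member? At the transition state of the trifluoromethoxy member, N7-C8 and N5-C9 are about equally far along. Turning to the second drawing, N7-C8 and N5-C9 are about equally far along at the transition state of the 2-pyridyl member. How do the two members compare, bond by bond and in the evenness of the change? The two members are about the same in the mean share of their change in bond order that the two forming bonds have made, the share of its change in bond order that N7-C8 has made, the share of its change in bond order that N5-C9 has made and the synchronicity, all at the transition state. And where on the path does the saddle point stand? The transition state is early in both members.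

What remains is the end of the step. Each product carries the ethyl group on N7, and C9 keeps its methylene group with the varied group on it. Where does each reaction end relative to its separated molecules? The reaction energy in electronic energy between the separate, relaxed molecules of the two sides at ωB97M-V/def2-TZVP//B3LYP-D3(BJ)/def2-SVP in the gas phase for the 2-pyridyl member, -75.8 kcal/mol, is higher than that for the trifluoromethoxy member, -78.7 kcal/mol. A last comparison returns to the barriers, now taken from the method that supplied the geometries. The barrier in electronic energy above the separated molecules at B3LYP-D3(BJ)/def2-SVP in the gas phase for the 2-pyridyl member, 14.6 kcal/mol, is higher than that for the trifluoromethoxy member, 11.1 kcal/mol.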